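In `N#Cc1cccc([N:3]=[N+:1]=[N-:8])c1.COC(=O)C[C:5]#[CH:4]>>COC(=O)C[c:5]1[n:8][n:1][n:3](-c2cccc(C#N)c2)[cH:4]1` the bonds to make are N3-C4 and N8-C5. N3 is the azide nitrogen that carries the benzene ring with the cyano group, and N8 is the terminal nitrogen of the azide. C4 is the alkyne carbon with the hydrogen on it, and C5 is the alkyne carbon that carries the methylene group next to the ester group. No bond breaks as drawn: C4-C5 and N1-N8 stay in place as ring bonds, and the atoms N3, N1, N8, C5 and C4 close into a ring of five. As drawn, from left to right, this step is a 1,3-dipolar cycloaddition of an azide to an alkyne.

How high is the saddle point of this step, and what is the energy of the whole step? The saddle point and the minima on both sides were optimised at B3LYP-D3(BJ)/def2-SVP, and each further level below is a single point on those geometries. Unless something else is named, barriers are counted from the separated molecules and given in electronic energy, in the gas phase, at B3LYP-D3(BJ)/def2-SVP. The calculation arrives at a barrier that comes to 14.1 kcal/mol in electronic energy above the separated molecules at B3LYP-D3(BJ)/def2-SVP in the gas phase. The step as a whole comes out with a -74.5 kcal/mol reaction energy in electronic energy between the separate, relaxed molecules of the two sides at B3LYP-D3(BJ)/def2-SVP in the gas phase.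

What becomes of these two numbers at PBE0-D3(BJ)/def2-SVP, where the basis set stays and the name in front of it changes? On those geometries the saddle point comes out with a barrier that comes to 14.1 kcal/mol in electronic energy above the separated molecules at PBE0-D3(BJ)/def2-SVP//B3LYP-D3(BJ)/def2-SVP in the gas phase. In electronic energy in the gas phase, the change from B3LYP-D3(BJ)/def2-SVP to PBE0-D3(BJ)/def2-SVP//B3LYP-D3(BJ)/def2-SVP moves the barrier, counted from the separated molecules, by 0.0 kcal/mol: the two values count as about the same. For the whole step it brings a -83.6 kcal/mol reaction energy in electronic energy between the separate, relaxed molecules of the two sides at PBE0-D3(BJ)/def2-SVP//B3LYP-D3(BJ)/def2-SVP in the gas phase.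

What stands at B3LYP/6-31G(d), where the basis set is another one? On the same geometries the saddle point shows a barrier that comes to 17.9 kcal/mol in electronic energy above the separated molecules at B3LYP/6-31G(d)//B3LYP-D3(BJ)/def2-SVP in the gas phase. In electronic energy in the gas phase, the change from B3LYP-D3(BJ)/def2-SVP to B3LYP/6-31G(d)//B3LYP-D3(BJ)/def2-SVP raises the barrier, counted from the separated molecules, by 3.8 kcal/mol. The two sides of the step are separated by a -70.3 kcal/mol reaction energy in electronic energy between the separate, relaxed molecules of the two sides at B3LYP/6-31G(d)//B3LYP-D3(BJ)/def2-SVP in the gas phase.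

Two levels remain, each with a basis set of its own. What does ωB97X-D/6-311+G(d,p) give? On the same geometries it comes to a barrier that comes to 19.6 kcal/mol in electronic energy above the separated molecules at ωB97X-D/6-311+G(d,p)//B3LYP-D3(BJ)/def2-SVP in the gas phase. In electronic energy in the gas phase, the change from B3LYP-D3(BJ)/def2-SVP to ωB97X-D/6-311+G(d,p)//B3LYP-D3(BJ)/def2-SVP raises the barrier, counted from the separated molecules, by 5.5 kcal/mol. The whole step stands at a -75.2 kcal/mol reaction energy in electronic energy between the separate, relaxed molecules of the two sides at ωB97X-D/6-311+G(d,p)//B3LYP-D3(BJ)/def2-SVP in the gas phase.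

And ωB97M-V/def2-TZVP, the last name on the way? Here the saddle point shows a barrier that comes to 19.8 kcal/mol in electronic energy above the separated molecules at ωB97M-V/def2-TZVP//B3LYP-D3(BJ)/def2-SVP in the gas phase. The whole step comes out with a -74.5 kcal/mol reaction energy in electronic energy between the separate, relaxed molecules of the two sides at ωB97M-V/def2-TZVP//B3LYP-D3(BJ)/def2-SVP in the gas phase. In electronic energy in the gas phase, the change from B3LYP-D3(BJ)/def2-SVP to ωB97M-V/def2-TZVP//B3LYP-D3(BJ)/def2-SVP raises the barrier, counted from the separated molecules, by 5.7 kcal/mol.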